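The bonds to make and break are named by the labels in `CC(C)(O)[CH:3]=O.O[CH:9]=[CH2:2]>>CC(C)(O)[C:3](=O)[CH:9](O)[CH3:2]`. Sorted by what happens to the bonds, this step stands with steps that start from two molecules, from a public data set, recomputed alike, in which likewise a carbon-carbon bond forms, a carbon-hydrogen bond forms, a carbon-hydrogen bond breaks and a carbon-carbon double bond becomes a single bond. Of a structure only the changing bonds, and which of them have an atom in common, decide on membership; 10 non-hydrogen atoms is the largest member's size.

C9-C3 and C2-H3 have to be made, C3-H3 has to be broken, and C9-C2 drops to a single bond.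

What do the two molecules bring to these atoms? In the aldehyde `CC(C)(O)[CH:3]=O`, C3 is the carbonyl carbon; it bears H3 and stands on a carbon that carries two methyl groups and a hydroxyl group. In the enol `[CH2:2]=[CH:9]O`, C9 bears a hydroxyl group and one hydrogen, and C2 is a methylene end.

Which atoms make up the ring at the saddle point? The reacting atoms there form a ring of four atoms, in the order C3, H3, C2, C9.

What is new in the product? The molecule `[CH3:2][CH:9](O)[C:3](=O)C(C)(C)O` is a ketone. C3 is its carbonyl carbon, now bonded to C9. C9 bears the hydroxyl group, one hydrogen and a methyl group, and that methyl group is C2 with the former H3 on it.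

Gas phase, electronic energies, barriers from the separated molecules; the geometries come from B3LYP-D3(BJ)/def2-SVP.

45.0 kcal/mol at B3LYP-D3(BJ)/def2-SVP, 47.1 kcal/mol at ωB97M-V/def2-TZVP: this step's barrier moves by +2.1 kcal/mol between the two. Among the 86 steps of its class computed alike the median move is +3.6 kcal/mol; between +1.1 kcal/mol and +5.8 kcal/mol lie eight of ten: this step lies inside that span. For a next step computed alike expect the barrier at ωB97M-V/def2-TZVP within 2.5 kcal/mol of its barrier at B3LYP-D3(BJ)/def2-SVP plus the class's median: in the class itself that held for eight of ten or more of the steps. If nothing is added, this step's barrier at B3LYP-D3(BJ)/def2-SVP is 2.1 kcal/mol off the one at ωB97M-V/def2-TZVP; adding the median gives 48.6 kcal/mol and leaves 1.5 kcal/mol: within the allowance. This step is itself among the 86 steps counted.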